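`C[C:8](=O)[N:2](O)[C:9](N)=[O:4]`

Look at the bonds with me. In this reaction one bond forms, C8-O4, and one bond breaks, N2-C8. Which other reactions change the same bonds? Hold that question while you read the drawings.

The reactant is `C[C:8](=O)[N:2](O)[C:9](N)=[O:4]`. N2 carries three things: an acetyl carbon C8, a hydroxyl group, and the carbon C9. C9 in turn bears an amino group and is drawn with a double bond to O4. The product is `C[C:8](=O)[O:4]/[C:9](N)=[N:2]\O`. What has moved? The acetyl group has left N2 and now stands on O4. In the drawings N2-C9 rises to a double bond, and C9-O4 drops to a single bond. Trace the reacting atoms, C8, N2, C9 and O4, and you find that they form a ring of four atoms at the transition state.

Now back to the question of the relatives.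

The members of the class share this much: C8-O4 forms, N2-C8 breaks, and N2-C9 and C9-O4 change their bond order, from one reactant molecule, in the RGD1 data set, computed anew at B3LYP-D3(BJ)/def2-SVP. Nothing else is shared by rule. The numbers of the class are counted over the 41 reactions of this class from the RGD1 data set that we have computed anew, each with a path of our own that joins its two ends.

Begin with geometry. How long is the new bond at these saddle points? The collection shows a median C8-O4 length of 1.79 Å at the transition states of the class, and toward the upper end a 90th-percentile C8-O4 length of 2.01 Å. And the bond that is given up? Its spread runs from a 10th-percentile N2-C8 length of 1.72 Å to a 90th-percentile N2-C8 length of 2.06 Å.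

What does that say for our molecule, before you look at its own saddle point? For the new bond, the class card's estimate of 1.79 Å for C8-O4 at the transition state, made without this reaction, came out 0.21 Å too long. For the other bond, the class card's estimate of 1.92 Å for N2-C8 at the transition state, made without this reaction, came out 0.20 Å too short. The optimised saddle point itself has C8-O4 at 1.58 Å and N2-C8 at 2.12 Å at the transition state.

How do the two bonds stand against one another there? You need a yardstick for that: bond orders are Wiberg bond orders in the IAO basis, at B3LYP-D3(BJ)/def2-SVP. By that yardstick, at the transition state, N2-C8 and C8-O4 are about equally far along. As for the place of the saddle point on the path, this is a late transition state.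

Only now do we turn to energies, and you must know the convention: the level is ωB97M-V/def2-TZVP//B3LYP-D3(BJ)/def2-SVP in the gas phase and the energies are given in electronic energy, unless something else is named; a barrier is counted from the minimum at the reactant end of the path.

Where is the anchor? The relatives give a median barrier of the class of 54.4 kcal/mol in electronic energy above the minimum at the reactant end of the path. The upper end of the spread is marked by a 90th-percentile barrier of the class of 64.8 kcal/mol.

How did the card do for our acetyl shift? In the energy, the class card's estimate of 53.3 kcal/mol for the barrier in electronic energy above the minimum at the reactant end of the path at ωB97M-V/def2-TZVP//B3LYP-D3(BJ)/def2-SVP in the gas phase, made without this reaction, came out 8.3 kcal/mol too low. How well does such a card do over its own collection? The count yields a mean absolute error of 9.2 kcal/mol for the card's own estimate of the barrier in electronic energy (the median of the other members), each member left out in turn.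

Last come the numbers of the case itself. For the acetyl shift from N2 to O4 the calculation finds a barrier of 61.6 kcal/mol in electronic energy above the minimum at the reactant end of the path at ωB97M-V/def2-TZVP//B3LYP-D3(BJ)/def2-SVP in the gas phase. And where does the path end? The product side stands at a reaction energy of 26.8 kcal/mol in electronic energy between the minima at the two ends of the path at ωB97M-V/def2-TZVP//B3LYP-D3(BJ)/def2-SVP in the gas phase.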